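The bonds to be made and those that change their order carry the atom labels of the reaction as drawn: `c1ccc([C:1]([CH:8]=[C:5]=[O:10])=[O:3])cc1.CC(=O)OC[CH:7]=[O:9]>>CC(=O)OC[C@@H:7]1[O:3][C:1](c2ccccc2)=[CH:8][C:5](=[O:10])[O:9]1`.

As drawn, from left to right, this step is a [4+2] cycloaddition of an alpha-oxoketene with a carbonyl compound to a 1,3-dioxin-4-one.

Two molecules enter. The first, `c1ccc([C:1]([CH:8]=[C:5]=[O:10])=[O:3])cc1`, is a ketene: C5 stands between O10 and C8, doubly bonded to each, and C8 carries one hydrogen and a benzoyl group, whose carbonyl carbon C1 holds the phenyl ring and the doubly bonded oxygen O3. The atoms O3, C1, C8 and C5 form one unbroken chain, with O3 at one end and C5 at the other. The second, `CC(=O)OC[CH:7]=[O:9]`, is an aldehyde: C7 carries one hydrogen, the doubly bonded oxygen O9 and a methylene group, and that methylene group bears an acetate ester through its oxygen.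

Two bonds form, and each joins the two molecules: O3-C7 forms between the benzoyl oxygen and the aldehyde carbon, and C5-O9 forms between the ketene carbon and the aldehyde oxygen. O3-C1 drops to a single bond, C1-C8 rises to a double bond, C8-C5 drops to a single bond, and C7-O9 drops to a single bond. The phenyl ring, the acetate ester and the methylene group are drawn unchanged on both sides of the arrow.

What is new in the product `CC(=O)OC[C@@H:7]1[O:3][C:1](c2ccccc2)=[CH:8][C:5](=[O:10])[O:9]1` is a ring of six members, closed by the two new bonds. C7 now bears O3 and O9 beside its hydrogen and the methylene group, and it is drawn as a stereocentre with one configuration; C1 carries the phenyl group and the ring double bond to C8; C5 bears O9, with O10 outside the ring.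

Geometries from B3LYP-D3(BJ)/def2-SVP; on them electronic energies in the gas phase, barriers from the complex of the two partners. The two molecules first bind to a complex that lies 6.7 kcal/mol below them at M06-2X/def2-TZVP; from the separated molecules the saddle point stands at 5.3 kcal/mol: the barriers here count from the complex, where the climb starts. Between M06-2X/def2-TZVP and ωB97M-V/def2-TZVP this step's barrier moves by -1.5 kcal/mol: from 12.0 kcal/mol to 10.5 kcal/mol. In its class, 248 steps computed alike, the same change comes to -1.1 kcal/mol in the median and to between -1.5 kcal/mol and -0.7 kcal/mol in eight of ten: this step lies at the lower edge of that span. For a next step of this class computed alike: add the class's median to the barrier at M06-2X/def2-TZVP and allow for 0.4 kcal/mol: in eight of ten or more of these steps the sum lay that near the barrier at ωB97M-V/def2-TZVP. For this step too the sum came within the allowance: 10.9 kcal/mol, 0.4 kcal/mol from its barrier at ωB97M-V/def2-TZVP; with nothing added the two barriers lie 1.5 kcal/mol apart; this step is itself among the 248 steps counted.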